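`C/[N+:6]([CH2-:3])=[CH:4]/C#N.CC(=O)N[CH:8]=[CH2:7]`

A cyano group sits on C4, a methyl group on N6 and an acetamido group on C8 in the reaction as drawn, `C/[N+:6]([CH2-:3])=[CH:4]/C#N.CC(=O)N[CH:8]=[CH2:7]>>CC(=O)N[C@H:8]1[C@H:4](C#N)[N:6](C)[CH2:3][CH2:7]1`. As drawn, from left to right, this step is a 1,3-dipolar cycloaddition of an azomethine ylide to an alkene. The ylide is a chain of three reacting atoms, C3, N6 and C4, with the formal positive charge on N6 and the formal negative charge on C3. C3 is a methylene end that carries two hydrogens and no other substituent. C4 carries one hydrogen and the cyano group, and N6 is joined to C4 by a double bond as drawn. The alkene is an acetamide whose nitrogen carries a vinyl group; that nitrogen also bears one hydrogen, and the carbonyl carbon bears a methyl group. The double bond of the vinyl group runs between C8, which is attached to the amide nitrogen and bears one hydrogen, and C7, a terminal methylene. Two new carbon-carbon bonds form in this step. C4-C8 forms between the cyano-bearing end of the ylide and the amide-bearing end of the alkene. C3-C7 forms between the two methylene ends. C8-C7 and N6-C4 each drop to a single bond. The transition state of this step has the endo shape. The product is a pyrrolidine: a new five-membered ring of N6, C3, C7, C8 and C4, free of formal charges, with the methyl group on N6, the cyano group on C4 and the acetamido group on C8, and with C4 and C8 as stereocentres. Electronic energies in the gas phase, barriers from the complex of the two partners; both levels on geometries from B3LYP-D3(BJ)/def2-SVP. The two molecules first bind to a complex that lies 12.0 kcal/mol below them at B3LYP-D3(BJ)/def2-SVP; the saddle point lies above that complex and 1.4 kcal/mol below the separated molecules: hence the barriers here count from the complex. Keep basis-set superposition in mind: with a double-zeta basis, partners that sit close use each other's basis functions, so the complex and the saddle point both come out a few kcal/mol too low relative to the separated molecules. The barrier of this step: 10.6 kcal/mol at B3LYP-D3(BJ)/def2-SVP; 11.8 kcal/mol at B3LYP-D3(BJ)/def2-TZVP; the move, +1.2 kcal/mol. In its class, 308 steps computed alike, the same change comes to +1.4 kcal/mol in the median and to between +0.8 kcal/mol and +1.9 kcal/mol in eight of ten: this step lies inside that span. For a next step of this class computed alike: add the class's median to the barrier at B3LYP-D3(BJ)/def2-SVP and allow for 0.6 kcal/mol: in eight of ten or more of these steps the sum lay that near the barrier at B3LYP-D3(BJ)/def2-TZVP. On this step itself 10.6 kcal/mol with the median added gives 12.0 kcal/mol, 0.2 kcal/mol from the 11.8 kcal/mol at B3LYP-D3(BJ)/def2-TZVP: within that allowance; with nothing added the two barriers lie 1.2 kcal/mol apart; this step is itself among the 308 steps counted.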